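Student: How high is the barrier to opening this sulfur ring, and which number should I quote as the barrier?

Tutor: Start with the drawing, `COC[C:8]1=[CH:1][C:9](C)(C)[S:7][CH:5]=[CH:3]1>>COC/[C:8]([CH:1]=[C:9](C)C)=[CH:3]/[CH:5]=[S:7]`. C9 carries two methyl groups and is bonded to S7. The methoxymethyl group sits on C8, and C1, C3 and C5 each carry one hydrogen. S7 is bonded to C9 on one side and to C5 on the other.

The step drawn here, read from left to right, is a six-electron ring opening of a 2H-thiopyran, in which the bond from sulfur to the saturated ring carbon breaks, to an open-chain thiocarbonyl compound with a cis middle double bond.

Reading the two sides against each other, S7-C9 breaks. S7-C5, C9-C1 and C8-C3 each rise to a double bond, while C1-C8 and C3-C5 each drop to a single bond.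

Now think about what one might expect from these structures alone. The forecaster reasoned that one carbon-sulfur sigma bond is traded for the pi bond of a thiocarbonyl. The forecaster argued that the sigma bond is the stronger of the two. That exchange should therefore cost energy. A trisubstituted double bond and a conjugated open chain should pay back part of the cost. The open form was thus expected to lie above the ring. The barrier was expected to resemble that of the analogous oxygen ring openings. The forecaster thought the weaker carbon-sulfur pi interaction would raise it somewhat, and that the two methyl groups would help by stabilising the new alkene.

Now we can turn to energies. Fix one convention: energies are given in electronic energy at ωB97M-V/def2-TZVP//B3LYP-D3(BJ)/def2-SVP in the gas phase and a barrier is counted from the reactant at its lowest located minimum, unless something else is named. The calculation arrives at a 30.0 kcal/mol barrier above the reactant at its lowest located minimum, in electronic energy at ωB97M-V/def2-TZVP//B3LYP-D3(BJ)/def2-SVP in the gas phase.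

The blind forecast of 30.0 kcal/mol for the barrier in electronic energy above the reactant at its lowest located minimum at ωB97M-V/def2-TZVP//B3LYP-D3(BJ)/def2-SVP in the gas phase was exactly right, which counts as a hit.

That is one number for the saddle point, and your question is really about the others that stand beside it. Zero-point energy is the vibrational energy that a molecule retains even at absolute zero. Once we include it, we have a 28.5 kcal/mol barrier above the reactant at its lowest located minimum, in electronic energy with zero-point energy at ωB97M-V/def2-TZVP//B3LYP-D3(BJ)/def2-SVP in the gas phase. Next comes a 28.6 kcal/mol barrier above the reactant at its lowest located minimum, in enthalpy at ωB97M-V/def2-TZVP//B3LYP-D3(BJ)/def2-SVP in the gas phase. Then comes a 28.2 kcal/mol barrier above the reactant at its lowest located minimum, in free energy (harmonic, 1 atm) at ωB97M-V/def2-TZVP//B3LYP-D3(BJ)/def2-SVP in the gas phase. A different treatment of the soft vibrations yields a 28.2 kcal/mol barrier above the reactant at its lowest located minimum, in free energy (low modes after Grimme, 1 atm) at ωB97M-V/def2-TZVP//B3LYP-D3(BJ)/def2-SVP in the gas phase. With the standard state changed, we reach a 28.2 kcal/mol barrier above the reactant at its lowest located minimum, in free energy (low modes after Grimme, 1 M) at ωB97M-V/def2-TZVP//B3LYP-D3(BJ)/def2-SVP in the gas phase.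

So whichever you quote, name its kind of energy alongside it. Now for where the step leads. The path itself ends with a reaction energy that comes to 22.7 kcal/mol between the minima at the two ends of the path, in electronic energy at ωB97M-V/def2-TZVP//B3LYP-D3(BJ)/def2-SVP in the gas phase. The geometry method gives a reaction energy that comes to 17.0 kcal/mol between the minima at the two ends of the path, in electronic energy at B3LYP-D3(BJ)/def2-SVP in the gas phase. The comparison of best structures has a reaction energy that comes to 17.7 kcal/mol between the reactant and the product, each at its lowest located minimum, in electronic energy at ωB97M-V/def2-TZVP//B3LYP-D3(BJ)/def2-SVP in the gas phase.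

The blind forecast of 7.0 kcal/mol for the reaction energy in electronic energy between the reactant and the product, each at its lowest located minimum at ωB97M-V/def2-TZVP//B3LYP-D3(BJ)/def2-SVP in the gas phase was 10.7 kcal/mol too low.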